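`CC(C)(C)[C:5]1([Se@:7](C)=[O:6])CC[CH2:9]1>>C[Se:7][OH:6].CC(C)(C)[C:5]1=[CH:9]CC1`

`COC(OC)[C:5]1([Se@@:7](C)=[O:6])CC[CH2:9]1>>COC(OC)[C:5]1=[CH:9]CC1.C[Se:7][OH:6]`

Each of the two reactions drawn here, read from left to right, is a selenoxide syn elimination.

A single group separates the two structures: the substituent on C5 is a tert-butyl group in the tert-butyl member and a dimethoxymethyl group in the dimethoxymethyl member. The tert-butyl group joins the ring through a carbon that bears three methyl groups; the dimethoxymethyl group joins it through a carbon that bears one hydrogen and two methoxy groups. Each reactant is built on a four-membered carbon ring. In both members, C5 is a ring atom that also carries the selenium atom Se7, and Se7 bears a methyl group and the oxygen O6, drawn with a double bond. C9 is the ring carbon next to C5, and H9 is one of its two hydrogens. The reaction as drawn forms one bond, H9-O6, and breaks two, H9-C9 and C5-Se7, while C9-C5 rises to a double bond and Se7-O6 drops to a single bond. The varied group stands directly on C5, an atom that loses a bond in the reaction. The products are a cyclobutene that keeps the varied group on C5, with its double bond between C5 and C9, and a small selenium compound in which Se7 holds its methyl group and O6, which now carries the former H9.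

Which barrier is the lower is said only for gaps over 1.0 kcal/mol; all barriers here are electronic energies in the gas phase; both levels use one set of geometries, optimised at B3LYP-D3(BJ)/def2-SVP; a barrier means, for both members, the height above the reactant at its lowest located minimum.

The tert-butyl member's barrier stands at 17.0 kcal/mol and the dimethoxymethyl member's at 19.5 kcal/mol at B3LYP-D3(BJ)/def2-SVP: the tert-butyl member has the lower barrier, by 2.5 kcal/mol.

For the tert-butyl member the barrier at ωB97M-V/def2-TZVP is 24.5 kcal/mol, for the dimethoxymethyl member it is 29.0 kcal/mol: the tert-butyl member has the lower barrier, by 4.5 kcal/mol.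

The change from B3LYP-D3(BJ)/def2-SVP to ωB97M-V/def2-TZVP moves the tert-butyl member's barrier by +7.5 kcal/mol and the dimethoxymethyl member's by +9.5 kcal/mol; the gap between the two, counted as the dimethoxymethyl member's barrier less the tert-butyl member's, changes from +2.5 kcal/mol to +4.5 kcal/mol, by 2.0 kcal/mol.

For the 76 pairs counted in this class, which 74 reactions make up, 7.8 kcal/mol is the median size of a barrier's move and 0.9 kcal/mol that of a gap's; eight of ten gaps move by 1.8 kcal/mol or less; of the 50 pairs with a called gap at B3LYP-D3(BJ)/def2-SVP the order is the same at ωB97M-V/def2-TZVP for 39, the other way round for none and too close to call for 11; this pair is among those counted.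

Where a further pair of the class comes in, the gap at ωB97M-V/def2-TZVP is estimated as the gap at B3LYP-D3(BJ)/def2-SVP, plus or minus 1.8 kcal/mol in eight cases of ten; a barrier by itself moves by 7.8 kcal/mol in the median, at least twice as far as a gap (0.9 kcal/mol); these numbers leave aside how near either level comes to the truth.

Worked on this pair: a move of 2.0 kcal/mol, beyond the allowance of 1.8 kcal/mol; the order of the two holds, with the tert-butyl member the lower at B3LYP-D3(BJ)/def2-SVP as at ωB97M-V/def2-TZVP.

How often such an estimate holds was counted on some computed cases of the class; for further cases it may hold less often.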